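Which bonds have to be made and broken in `COC[C@@H:1]1[C:2](=O)[C:6](OC)=[C:7]1OC>>COC/[CH:1]=[C:7](/OC)[C:6](OC)=[C:2]=O`? C2-C1 breaks. C2-C6 rises to a double bond. C7-C1 rises to a double bond. C6-C7 drops to a single bond. Each of the new double bonds stands between two atoms already joined in the reactant, so no new connection appears anywhere.

What does the starting structure hold? `COC[C@@H:1]1[C:2](=O)[C:6](OC)=[C:7]1OC` is a four-membered ring of C1, C2, C6 and C7. C1 carries one hydrogen and the methoxymethyl group, and it is the stereocentre of the molecule. C2 is the carbonyl carbon. C6 and C7 each carry a methoxy group and share the ring double bond.

Which ring bond is the one that goes? C2-C1 joins the carbonyl carbon to the ring carbon that bears the hydrogen. The bond across the ring from it is C6-C7, the double bond.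

What comes out at the other end? `COC/[CH:1]=[C:7](/OC)[C:6](=[C:2]=O)OC` is an open chain, and the four-membered ring is gone. C2 keeps its oxygen and now stands in a ketene unit, doubly bonded to C6 and to that oxygen. C1 has become an alkene carbon, doubly bonded to C7, and it still bears its hydrogen and the methoxymethyl group, so the stereocentre is gone. The methoxy groups stay on C6 and C7. C6-C7 is now the single bond between the ketene unit and the alkene. As drawn, the methoxymethyl group on C1 and the methoxy group on C7 stand on opposite sides of that alkene.

How high is the barrier to this ring opening?

Energies are electronic, at B3LYP-D3(BJ)/def2-SVP; the barrier is counted from the minimum at the reactant end of the path; each number in a solvent rests on single points at the gas-phase geometries and is set against the gas phase; 0.5 kcal/mol or less counts as about the same. The calculation gives the step a barrier of 27.3 kcal/mol in the gas phase. For acetonitrile, the conductor-like model raises the barrier by 1.0 kcal/mol; SMD raises it by 1.1 kcal/mol. For toluene, the conductor-like model raises the barrier by 0.5 kcal/mol; SMD raises it by 0.8 kcal/mol: the first counts as about the same as in the gas phase. In the conductor-like model the barrier comes out about the same in acetonitrile and in toluene: 0.5 kcal/mol apart.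

By charge is meant the IAO charge. The labelled atoms are the four ring carbons as drawn, C1, C2, C6 and C7, and at them C2-C1 breaks, C2-C6 and C7-C1 rise to double bonds, and C6-C7 drops to a single bond. The labelled atoms bear 0.11 e more charge, whatever its sign, at the transition state than at the reactant end of the path. Take 100 steps computed alike whose labelled atoms bear over 0.10 e more charge, signs aside, at the transition state: acetonitrile in the conductor-like model lowers the barrier in 64 of them, leaves it about the same in 20 and raises it in 16; this step is among the 16 with the higher barrier; in SMD acetonitrile raises this step's barrier.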